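`CCC[C:8](CCC)=[C:4]=O.[CH:7]#[CH:9]>>CCC[C:8]1(CCC)[C:4](=O)[CH:7]=[CH:9]1`

`COC[C:8](COC)=[C:4]=O.[CH:7]#[CH:9]>>COC[C:8]1(COC)[C:4](=O)[CH:7]=[CH:9]1`

The two reactions drawn here belong to one class: read from left to right, each is a [2+2] cycloaddition of a ketene with an alkyne to a cyclobutenone.

The single change between the two structures stands at the middle atom of the two chains on C8: the propyl member has a methylene there, the methoxymethyl member an ether oxygen. In both members each chain is joined to C8 through a methylene and ends in a methyl. The ketene in each reaction has C8 doubly bonded to C4, and C4 doubly bonded to oxygen. Its partner is ethyne, the same molecule in both reactions, with a triple bond between C7 and C9 and one hydrogen on each of these two carbons. Two bonds form: C8-C9 and C4-C7. C8-C4 drops to a single bond, and C7-C9 is drawn as a double bond in the product. The chains stand directly on C8, an atom that gains a bond, with one methylene between C8 and the changed position. The products are the two matching cyclobutenones, each a four-membered ring with one carbonyl group and one carbon-carbon double bond. Within the ring, C4 bears the carbonyl oxygen, C7 and C9 share the double bond, and C8 holds the two chains.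

All barriers here are electronic energies in the gas phase; both levels are asked on one set of geometries, optimised at B3LYP-D3(BJ)/def2-SVP; two barriers that lie 1.0 kcal/mol or less apart count as too close to call; a barrier means, for both members, the height above the separated molecules.

At B3LYP-D3(BJ)/def2-SVP one finds a barrier of 25.9 kcal/mol for the propyl member and of 27.9 kcal/mol for the methoxymethyl member, a gap of 2.0 kcal/mol with the propyl member as the lower.

The propyl member comes to a barrier of 28.4 kcal/mol at B3LYP-D3(BJ)/def2-TZVP, the methoxymethyl member to one of 31.7 kcal/mol; the gap is 3.3 kcal/mol, and the lower barrier is the propyl member's.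

Between B3LYP-D3(BJ)/def2-SVP and B3LYP-D3(BJ)/def2-TZVP the two barriers move by +2.5 kcal/mol (the propyl member) and +3.8 kcal/mol (the methoxymethyl member); the methoxymethyl member's barrier less the propyl member's makes a gap of +2.0 kcal/mol before the change and of +3.3 kcal/mol after, a move of 1.3 kcal/mol.

With 60 pairs of 53 reactions of this class counted, 2.9 kcal/mol is the median size of a barrier's move and 0.8 kcal/mol that of a gap's; eight of ten gaps move by 1.3 kcal/mol or less; of the 50 pairs whose gap is called at B3LYP-D3(BJ)/def2-SVP, the order is kept at B3LYP-D3(BJ)/def2-TZVP by 46, turned round by none and too close to call for 4; this pair is among those counted.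

With a further pair of the class in view, take the gap at B3LYP-D3(BJ)/def2-SVP as the estimate of the gap at B3LYP-D3(BJ)/def2-TZVP, usually to within 1.3 kcal/mol; the barriers themselves move at least twice as far: 2.9 kcal/mol in the median against 0.8 kcal/mol; the 1.3 kcal/mol comes from the spread of the gaps' moves and holds nothing of the error of either level.

For this pair the gap's move is 1.3 kcal/mol: within the 1.3 kcal/mol of eight in ten; the propyl member has the lower barrier at B3LYP-D3(BJ)/def2-SVP and at B3LYP-D3(BJ)/def2-TZVP alike: the order holds.

How often such an estimate holds was counted on some computed cases of the class; for further cases it may hold less often.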